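Bonds to make and break, by label, in `Clc1ccccc1-c1cc[c:4]([N:2]=[N+:7]=[N-:8])[n:1]c1>>Clc1ccccc1-c1cc[c:4]2[n:2][n:7][n:8][n:1]2c1`: nothing to break, and one to make, N1-N8.

As drawn, from left to right, this step is an azide-tetrazole ring closure.

The reactant `[N-:8]=[N+:7]=[N:2][c:4]1ccc(-c2ccccc2Cl)c[n:1]1` is a pyridine ring with an azide group on C4. C4 is the ring carbon directly bonded to the ring nitrogen N1. The azide chain reads C4, N2, N7, N8, with a formal positive charge on N7 and a formal negative charge on N8. N2 is the chain atom bonded to the ring. N1 has two neighbours in the reactant: C4 and a ring carbon bearing hydrogen. The ring carbon para to C4 carries an ortho-chlorophenyl group, its chlorine on the carbon next to the one joined to the pyridine ring.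

The product `Clc1ccccc1-c1cc[c:4]2[n:2][n:7][n:8][n:1]2c1` is a fused bicycle. The new bond N1-N8 closes a five-membered ring made of C4, N2, N7, N8 and N1, which is one carbon and four nitrogens: a tetrazole ring. That ring has the atoms C4 and N1 in common with the six-membered ring. N1 now has three neighbours, all of them ring atoms, and it is the atom at the ring fusion together with C4. The product is drawn with no formal charges on N7 or N8. In the drawing of the product, C4-N2 gains double-bond character.

No structure was relaxed in a solvent model: each such model acts on the gas-phase geometries as they are; every barrier here is an electronic energy at B3LYP-D3(BJ)/def2-SVP; barriers are heights above the reactant at its lowest located minimum.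

For this step a barrier of 20.6 kcal/mol in the gas phase stands beside one of 19.2 kcal/mol in a conductor-like polarizable continuum model of acetonitrile; the shift with the change of medium is -1.4 kcal/mol.

In the class as counted, 414 steps, the median of the shifts is -1.2 kcal/mol, and -1.8 kcal/mol to -0.5 kcal/mol is the span of eight in ten; this step belongs to those counted and lies within that span.

Where a further step of this class comes in, take 1.2 kcal/mol off the value in the gas phase, and the result estimates that step's barrier in the conductor-like model of acetonitrile; that estimate has a margin of 0.7 kcal/mol, the span's greatest distance from the median; the margin is on the shift alone, not on how true the continuum model is; with 0.7 kcal/mol of margin on 1.2 kcal/mol, eight cases of ten share the sign of the shift, while its size runs from -1.8 kcal/mol to -0.5 kcal/mol.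

Taking this step as the case, 20.6 kcal/mol less 1.2 kcal/mol is 19.4 kcal/mol; the calculation in the conductor-like model of acetonitrile gives 19.2 kcal/mol, and that leaves 0.2 kcal/mol, inside the margin; had nothing been taken off, 1.4 kcal/mol would lie between the two.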